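One new bond has to be made in `COC(=O)C[C:4]([N-:3][N+:1]#[C:8]C)=[O:2]>>COC(=O)C[c:4]1[n:3][n:1][c:8](C)[o:2]1`, C8-O2, and no bond is broken outright, while three bonds change their order: N3-C4, C8-N1 and C4-O2. The step drawn here, read from left to right, is a ring closure of an N-acyl nitrile imine to a 1,3,4-oxadiazole.

The reactant is one open-chain molecule with no ring anywhere in it. Its reacting atoms form a chain, O2, C4, N3, N1, C8. O2 is the oxygen of a carbonyl group, doubly bonded to C4. Besides O2 and N3, C4 carries a methylene group, whose other bond goes to the carbonyl carbon of a methyl ester. That ester group stands outside the reacting atoms and is drawn unchanged on both sides. N3 is the formally negative nitrogen, with a single bond to C4 and a single bond to N1. N1 is the formally positive nitrogen and is triply bonded to C8. C8 bears a methyl group and has no other neighbour besides N1. The two formal charges stand on neighbouring atoms and cancel, so the molecule is neutral overall.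

The two ends of the chain, O2 and C8, are the atoms that meet. As drawn, the new bond C8-O2 closes the chain. C4-O2 drops to a single bond. N3-C4 rises to a double bond. C8-N1 drops to a double bond. The product holds a five-membered ring of O2, C4, N3, N1 and C8 and carries no formal charges; O2 is now bonded to both carbons, C4 keeps the methylene arm and C8 the methyl group.

Counted from the reactant at its lowest located minimum: electronic energies, gas phase, geometries from B3LYP-D3(BJ)/def2-SVP throughout. Between M06-2X/def2-TZVP and ωB97M-V/def2-TZVP this step's barrier moves by -3.2 kcal/mol: from 8.0 kcal/mol to 4.8 kcal/mol. Among the 97 steps of its class computed alike the median move is -3.2 kcal/mol; between -3.4 kcal/mol and -3.1 kcal/mol lie eight of ten: this step lies inside that span. A next step of this class computed alike: its barrier at M06-2X/def2-TZVP plus the class's median, give or take 0.2 kcal/mol, is what to expect at ωB97M-V/def2-TZVP: it held in eight of ten or more of these steps. For this step the sum is 4.8 kcal/mol and the barrier at ωB97M-V/def2-TZVP 4.8 kcal/mol: 0.0 kcal/mol apart, within the allowance; taken as it is, the barrier at M06-2X/def2-TZVP misses that at ωB97M-V/def2-TZVP by 3.2 kcal/mol; this step is itself among the 97 steps counted.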